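In `COc1ccc([N:8]=[N+:2]=[N-:1])cc1.CS[C:3]#[CH:6]>>COc1ccc(-[n:8]2[n:2][n:1][c:3](SC)[cH:6]2)cc1` the bonds to make are N8-C6 and N1-C3, and nothing on the drawing breaks outright. N1 is the end nitrogen of the azide and forms its new bond to C3, the alkyne carbon that carries the sulfur with its methyl group. N8 carries the methoxy-substituted benzene ring and forms its new bond to C6, the alkyne carbon that carries the hydrogen. N8-N2 and N2-N1 are drawn as double bonds in the azide and as ring bonds in the product; C6-C3 is drawn as a triple bond on the left and as a ring bond on the right. The product holds a five-membered ring of three nitrogens and two carbons. The step drawn here, read from left to right, is a 1,3-dipolar cycloaddition of an azide to an alkyne.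

What does a chemist planning this step want to know? How high is the saddle point on the way to that ring, and how much energy comes out at the end? And what does each level of theory give for those two answers? The saddle point and the minima on both sides were optimised at B3LYP-D3(BJ)/def2-SVP, and the other levels are single points on those geometries. For the numbers, the level is B3LYP-D3(BJ)/def2-SVP in the gas phase, the energies are given in electronic energy and a barrier is counted from the separated molecules, unless something else is named.

Start with the level of the geometry. The calculation gives a 13.3 kcal/mol barrier at B3LYP-D3(BJ)/def2-SVP in the gas phase, in electronic energy, above the separated molecules. For the whole step, the computed figure is a -71.6 kcal/mol reaction energy at B3LYP-D3(BJ)/def2-SVP in the gas phase, in electronic energy, between the separate, relaxed molecules of the two sides.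

Now the next level, a single point with a different functional and a different basis set. The saddle point then stands at a 15.7 kcal/mol barrier at PBE0-D3(BJ)/def2-TZVP//B3LYP-D3(BJ)/def2-SVP in the gas phase, in electronic energy, above the separated molecules. Over the whole step, the computed figure is a -74.6 kcal/mol reaction energy at PBE0-D3(BJ)/def2-TZVP//B3LYP-D3(BJ)/def2-SVP in the gas phase, in electronic energy, between the separate, relaxed molecules of the two sides. What is the shift in the barrier? In electronic energy in the gas phase, the change from B3LYP-D3(BJ)/def2-SVP to PBE0-D3(BJ)/def2-TZVP//B3LYP-D3(BJ)/def2-SVP raises the barrier, counted from the separated molecules, by 2.4 kcal/mol.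

The last level is again a single point, with a third functional. Here the saddle point stands at a 17.6 kcal/mol barrier at ωB97X-D/def2-SVP//B3LYP-D3(BJ)/def2-SVP in the gas phase, in electronic energy, above the separated molecules. Across the whole step, the calculation arrives at a -78.2 kcal/mol reaction energy at ωB97X-D/def2-SVP//B3LYP-D3(BJ)/def2-SVP in the gas phase, in electronic energy, between the separate, relaxed molecules of the two sides. And the shift in the barrier this time? In electronic energy in the gas phase, the change from B3LYP-D3(BJ)/def2-SVP to ωB97X-D/def2-SVP//B3LYP-D3(BJ)/def2-SVP raises the barrier, counted from the separated molecules, by 4.3 kcal/mol.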